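`Oc1ccc([C:1](/[CH:4]=[CH:7]\[CH:6]=[CH2:9])=[CH2:5])cc1`

Bonds to make and break: C9-C5 forms, joining the two methylene ends of the chain, and no bond breaks outright. Everything else is a shift of double bonds along the same six carbons: C6-C7 rises to a double bond, C4-C1 rises to a double bond, C9-C6 drops to a single bond, C7-C4 drops to a single bond and C1-C5 drops to a single bond. The whole change, with labels, is `Oc1ccc([C:1](/[CH:4]=[CH:7]\[CH:6]=[CH2:9])=[CH2:5])cc1>>Oc1ccc([C:1]2=[CH:4][CH:7]=[CH:6][CH2:9][CH2:5]2)cc1`.

The starting material is `[CH2:9]=[CH:6]/[CH:7]=[CH:4]\[C:1](=[CH2:5])c1ccc(O)cc1`. Walking along its chain gives C5, C1, C4, C7, C6, C9: a methylene end, the substituted carbon, three carbons with one hydrogen each, and a second methylene end. Three double bonds alternate with two single bonds along this chain, and the middle double bond, between C4 and C7, is drawn cis.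

The chain has one substituent, a para-hydroxyphenyl group on C1. It stands directly on a reacting atom, right next to the terminus C5. The opposite terminus, C9, carries hydrogens and nothing else. The hydroxyl group sits on the benzene ring, para to the ring carbon attached to C1, and no bond of that ring is among the ones that change.

The product is `Oc1ccc([C:1]2=[CH:4][CH:7]=[CH:6][CH2:9][CH2:5]2)cc1`, an isomer of the starting material. It has a six-membered carbocycle with two double bonds in it, joined by one single bond, and two neighbouring methylene groups. Going round the ring, the atoms run C1, C4, C7, C6, C9, C5 and back to C1. The para-hydroxyphenyl group stays on C1, which is now a ring carbon at one end of the diene, double-bonded to C4 and singly bonded to the methylene carbon C5. The hydroxyl group stays para on the benzene ring.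

For this reaction's class there is a card, counted over 39 reactions that we computed ourselves; as drawn, each is a 6 pi electrocyclic ring closure, and each has a path that joins its two ends; all of them start from a 2-substituted hexatriene. The level is ωB97M-V/def2-TZVP//B3LYP-D3(BJ)/def2-SVP in the gas phase, the energies are electronic, and a barrier counts from the minimum at the reactant end of the path. The card's barriers have a median of 22.8 kcal/mol; eight of ten lie between 21.2 kcal/mol and 24.1 kcal/mol. Tried on its own members, each left out in turn, the median of the others misses the calculated barrier by 1.0 kcal/mol on the mean; 90% of these estimates lie within two kcal/mol. Made without this reaction, the estimate is 22.9 kcal/mol. Computed for this reaction itself, the barrier is 21.8 kcal/mol. Against the card's middle eight tenths this barrier lies inside the span. The estimate came out 1.1 kcal/mol too high, a miss about as large as the card's mean error of 1.0 kcal/mol. At the saddle point, for C9-C5 the card's middle eight tenths run from 2.27 Å to 2.29 Å, the card's estimate is 2.28 Å, the calculated length 2.27 Å. Judged by how far the bond changes have come, the transition state is central.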